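Start with the drawing: `C[C:2]1=[N+:9]([O-:6])CCC1.C/[CH:7]=[CH:4]/C(F)(F)F>>C[C@@:2]12CCC[N:9]1[O:6][C@H:7](C)[C@H:4]2C(F)(F)F`. The left partner is a five-membered ring. Its carbon C2 carries a methyl group and is double-bonded to N9, and N9 carries O6, with a positive charge drawn on N9 and a negative one on O6. C2 has no hydrogen on either side of the arrow. On the alkene, C7 carries a methyl group and its neighbour C4 carries a trifluoromethyl group. Across the arrow, C2-C4 and O6-C7 form, while C2-N9 and C4-C7 each drop to a single bond.

The step drawn here, read from left to right, is a 1,3-dipolar cycloaddition of a nitrone to an alkene.

The forecaster reasoned that the new C2-C4 bond would have to form between two substituted carbons. It reasoned that this should push the barrier above that of a simple nitrone and an unsubstituted alkene. The forecaster judged the two partners to be only moderately matched. It reasoned that two new single bonds should more than pay for the double bonds they replace, and that the fused rings would take some of that back.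

Unless something else is named, barriers are counted from the separated molecules and given in electronic energy, in the gas phase, at ωB97M-V/def2-TZVP//B3LYP-D3(BJ)/def2-SVP. For this step the calculation arrives at a barrier of 13.8 kcal/mol at ωB97M-V/def2-TZVP//B3LYP-D3(BJ)/def2-SVP in the gas phase, in electronic energy, above the separated molecules. The blind forecast of 16.0 kcal/mol for the barrier in electronic energy above the separated molecules at ωB97M-V/def2-TZVP//B3LYP-D3(BJ)/def2-SVP in the gas phase lies 2.2 kcal/mol over the calculated value.

A chemist mixing the two partners starts from separate molecules, but the path also has a complex of the pair at its reactant end. Counting from that complex, the same saddle point stands at a barrier of 22.9 kcal/mol at ωB97M-V/def2-TZVP//B3LYP-D3(BJ)/def2-SVP in the gas phase, in electronic energy, above the complex of the two partners. Counted from the complex of the two partners the barrier in electronic energy at B3LYP-D3(BJ)/def2-SVP in the gas phase is 12.4 kcal/mol higher than counted from the separated molecules. The depth of the complex is no sharp number here: in a double-zeta basis close partners borrow each other's basis functions, and that lowers both the complex and the transition state by a few kcal/mol against the separated molecules.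

Now keep the geometries and change only the method. On the geometries optimised at B3LYP-D3(BJ)/def2-SVP, the saddle point's and those of the minima on both sides, the barrier in electronic energy above the separated molecules in the gas phase comes to 8.0 kcal/mol at B3LYP-D3(BJ)/def2-SVP, 15.2 kcal/mol at M06-2X/def2-TZVP, 14.2 kcal/mol at PBE0-D3(BJ)/def2-TZVP, 17.1 kcal/mol at ωB97X-D/def2-TZVP and 13.8 kcal/mol at ωB97M-V/def2-TZVP. Step by step, in electronic energy in the gas phase, the change from B3LYP-D3(BJ)/def2-SVP to M06-2X/def2-TZVP//B3LYP-D3(BJ)/def2-SVP raises the barrier, counted from the separated molecules, by 7.2 kcal/mol. Next, in electronic energy in the gas phase, the change from B3LYP-D3(BJ)/def2-SVP to PBE0-D3(BJ)/def2-TZVP//B3LYP-D3(BJ)/def2-SVP raises the barrier, counted from the separated molecules, by 6.2 kcal/mol. Likewise, in electronic energy in the gas phase, the change from B3LYP-D3(BJ)/def2-SVP to ωB97X-D/def2-TZVP//B3LYP-D3(BJ)/def2-SVP raises the barrier, counted from the separated molecules, by 9.1 kcal/mol.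

Solvent comes last. Going from the gas phase to a conductor-like polarizable continuum model of toluene at B3LYP-D3(BJ)/def2-SVP, in electronic energy, raises the barrier, counted from the separated molecules, by 2.1 kcal/mol, and going from the gas phase to the SMD (solvation model based on density) continuum model of toluene at B3LYP-D3(BJ)/def2-SVP, in electronic energy, raises the barrier, counted from the separated molecules, by 2.8 kcal/mol. For the other solvent, going from the gas phase to a conductor-like polarizable continuum model of acetonitrile at B3LYP-D3(BJ)/def2-SVP, in electronic energy, raises the barrier, counted from the separated molecules, by 4.0 kcal/mol, and going from the gas phase to the SMD (solvation model based on density) continuum model of acetonitrile at B3LYP-D3(BJ)/def2-SVP, in electronic energy, raises the barrier, counted from the separated molecules, by 3.6 kcal/mol.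

That leaves the question of where the step leads. The path ends with a reaction energy of -12.7 kcal/mol at B3LYP-D3(BJ)/def2-SVP in the gas phase, in electronic energy, between the minima at the two ends of the path. The same path shows a reaction energy of -19.7 kcal/mol at ωB97M-V/def2-TZVP//B3LYP-D3(BJ)/def2-SVP in the gas phase, in electronic energy, between the minima at the two ends of the path. The full change is a reaction energy of -29.4 kcal/mol at ωB97M-V/def2-TZVP//B3LYP-D3(BJ)/def2-SVP in the gas phase, in electronic energy, between the separate, relaxed molecules of the two sides. The blind forecast of -27.0 kcal/mol for the reaction energy in electronic energy between the separate, relaxed molecules of the two sides at ωB97M-V/def2-TZVP//B3LYP-D3(BJ)/def2-SVP in the gas phase lies 2.4 kcal/mol over the calculated value.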